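`[cH:6]1c(c(cc2nc[n:5][c:9](-[c:8]3[cH:3][nH]c4[c:2]3[cH:4]c(C)c(c4)F)[c:7]21)OC)OC`

A: This molecule pairs two fused ring systems. A quinazoline, a benzene ring fused to a six-membered ring with two nitrogens, carries two methoxy groups on its benzene ring. A single bond ties its C9 to C8, in the five-membered ring of an indole whose benzene ring bears a methyl group and a fluorine.

`[cH:6]1c(c(cc2nc[n:5][c:9](-[c:8]3[cH:3][nH]c4[c:2]3[cH:4]c(C)c(c4)F)[c:7]21)OC)OC`

B: What moves?

A: The moving part is C8-C9. The step is the passage of two linked aromatic rings through a common plane.

B: Where do the numbers come from?

A: The energies and geometries come from a neural network potential, OrbMol v2.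

B: What surrounds C8-C9?

A: Of the four atoms beside the axis, C2 belongs to a fused ring, C3 bears a hydrogen, C7 belongs to a fused ring and N5 is bare. In the flat form C2 lines up with N5, and C3 with C7. A second flat form, C2 beside C7, was left out.

B: The forecaster saw an electron-rich five-membered ring joined to an electron-poor diazine ring and judged that this pairing gave real conjugation, with a stronger pull towards flatness than an ordinary link between aryl rings offered. On the C2 side, the forecaster reasoned, H4 met the lone pair of N5, a mildly attractive contact free of hydrogen-hydrogen repulsion, while the methyl and fluorine sat too far round to count for much. On the C3 side the forecaster found the real clash, with H3 pointing at H6. That clash seemed softened, as exocyclic angles on a five-membered ring splay outward and C8-C9 and the nearby angles could yield a little. The forecaster settled on a twisted minimum, where the repulsion between H3 and H6 balanced conjugation and the attraction between H4 and N5. The flat passage was judged cheap, with one side relieved and the other resting on a single splayed hydrogen contact.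

A: Now the calculation. The potential was built to copy ωB97M-V/def2-TZVPD.

B: What does the geometry do?

A: At the outset the twist about C8-C9 is about 35°, at the top 0°, at the finish about 35°. For the twist at the start the forecast stood at 40°, about 5° too wide. The dihedral angle C2-C8-C9-C7 measures 180° at the top. C8-C9 stays at 1.47 Å throughout. At the outset the angle C8-C9-N5 is 116°, at the top 114°, at the finish 116°.

B: And the contacts?

A: Where C2 passes N5, the nearest approach is H4···N5 at 2.33 Å. Where C3 passes C7, H3···H6 closes to 1.74 Å at the top.

B: What does the passage cost?

A: The measure is gas-phase electronic energy, from the starting form. The path takes a climb of 3.2 kcal/mol to the saddle point. The path began from a single starting conformer. The end lies at 0.0 kcal/mol against the start, which counts as level.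

B: And the verdict on the barrier?

A: The guess for the barrier, 3.0 kcal/mol, ended up 0.2 kcal/mol too low.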